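How high is the barrier of this step, and what does its transition state look like: `CCC[C@@H:4]([CH:8]=[CH2:9])[O:6][C:3](C(Cl)(Cl)Cl)=[NH:7]>>CCC/[CH:4]=[CH:8]\[CH2:9][NH:7][C:3](C(Cl)(Cl)Cl)=[O:6]`?

Let us take it slowly. On seeing these structures, the forecaster thought of a trade: the carbon-nitrogen double bond of the imidate would go, and the carbon-oxygen double bond of an amide would come.

The step drawn here, read from left to right, is a [3,3]-sigmatropic rearrangement of an allylic imidate to an amide (the Overman type).

Read the drawing with me before we go on. C3 carries the trichloromethyl group, is joined to O6 and is double-bonded to N7. O6 is joined to C4, which carries the propyl group. C4 is also joined to C8, and C8 is double-bonded to the end carbon C9. N7-C9 forms and O6-C4 breaks. C3-O6 rises to a double bond, and N7-C3 drops to a single bond. C4-C8 rises to a double bond, and C8-C9 drops to a single bond. O6, C3, N7, C9, C8 and C4 are the reacting atoms, and they form a ring of six atoms, a chair at the transition state.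

Now back to the forecast. The forecaster reasoned that the trade should make the step markedly exothermic. It also reasoned that six-membered rearrangements should be fairly synchronous, and that moderate bond extension with strong exothermicity should give a central transition state. The forecaster expected N7 to be a good nucleophile toward C9. It expected O6 to be a reasonable leaving group, since C3 should become a carbonyl carbon. The forecaster thought the trichloromethyl group should loosen the breaking bond. From all this it expected O6-C4 to be stretched further than N7-C9 would be shortened, and it guessed a length for each. The forecaster reasoned that an uncatalysed rearrangement of this kind should need heating, and it inferred one figure for the barrier from that.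

Now let us turn to the calculation, and first to a convention: unless the sentence names something else, read every energy as enthalpy at ωB97M-V/def2-TZVP on geometries from B3LYP-D3(BJ)/def2-SVP in the gas phase and every barrier as measured from the reactant at its lowest located minimum. Between the two ends of the step, the calculation places a -15.9 kcal/mol reaction energy at ωB97M-V/def2-TZVP//B3LYP-D3(BJ)/def2-SVP in the gas phase, in enthalpy, between the reactant and the product, each at its lowest located minimum.

Next comes the climb itself, which you asked about. Keeping the structures of the saddle point and of the minima on both sides as B3LYP-D3(BJ)/def2-SVP gave them, the barrier in enthalpy above the reactant at its lowest located minimum in the gas phase is 27.9 kcal/mol at B3LYP-D3(BJ)/def2-SVP, 35.9 kcal/mol at M06-2X/6-311+G(d,p), 31.9 kcal/mol at PBE0-D3(BJ)/def2-SVP, 33.8 kcal/mol at ωB97X-D/6-311+G(d,p) and 35.4 kcal/mol at ωB97M-V/def2-TZVP. The blind forecast of 28.0 kcal/mol for the barrier in enthalpy above the reactant at its lowest located minimum at ωB97M-V/def2-TZVP//B3LYP-D3(BJ)/def2-SVP in the gas phase was 7.4 kcal/mol too low.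

Let us look at the forming bond. The product carries N7-C9 at 1.45 Å at the product end of the path, and the optimised saddle region has N7-C9 at 2.26 Å at the transition state. The forecast of 2.15 Å for N7-C9 was 0.11 Å too short, which counts as a hit.

The breaking bond is the next one to read. The calculation starts from O6-C4 at 1.46 Å at the reactant end of the path and arrives at O6-C4 at 2.02 Å at the transition state. On this side of the ring, the forecast of 2.00 Å for O6-C4 was 0.02 Å too short, which counts as a hit.

That leaves the look of the transition state, and for it we need bond orders and charges: the charges are IAO charges and the bond orders are of Wiberg's kind, in the IAO basis, at B3LYP-D3(BJ)/def2-SVP. The two bonds that form and break stand as N7-C9 with a bond order of 0.26 at the transition state and O6-C4 with a bond order of 0.34. Around C3, still at the transition state, there are C3-O6 with a bond order of 1.40 and N7-C3 with a bond order of 1.58. Around C8, at that same point, there are C4-C8 with a bond order of 1.35 and C8-C9 with a bond order of 1.57.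

Charges are worth reading in pairs, one atom at a time. For the oxygen, the calculation has O6 with a charge of -0.33 e at the reactant end of the path and O6 with a charge of -0.45 e at the transition state. For the end carbon of the allyl part, it has C9 with a charge of -0.28 e at the reactant end of the path and C9 with a charge of -0.15 e at the transition state.

Now we can ask how far each bond has come. N7-C9 has made 26% of its change in bond order, and O6-C4 has made 61% of its change in bond order. The two forming and breaking bonds have made 43% of their change in bond order on average, and the structure has a synchronicity of 0.60 at the transition state. By these numbers, the step is less synchronous than the forecaster expected. At the transition state, O6-C4 is further along than N7-C9. The sequence along the route is this: along the path O6-C4 changes before N7-C9. The path has a single stage. On the position of the transition state, the blind forecast that the transition state would be central holds: the transition state is central.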